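`C[C:2]([CH:3]=[CH2:7])=[CH2:6].C/[CH:4]=[CH:9]/[N+](=O)[O-]`

Six carbon atoms make up the ring in which everything happens at the saddle point: C7, C3, C2 and C6 from the diene `C=CC(=C)C`, and C4 and C9 from the nitroalkene `C/C=C/[N+](=O)[O-]`. Written with its labels, the step is `C[C:2]([CH:3]=[CH2:7])=[CH2:6].C/[CH:4]=[CH:9]/[N+](=O)[O-]>>C[C:2]1=[CH:3][CH2:7][C@H:9]([N+](=O)[O-])[C@@H:4](C)[CH2:6]1`. Two bonds form, C7-C9 and C6-C4, one at each end of the diene. C7-C3 drops to a single bond, C2-C6 drops to a single bond, and C9-C4 drops to a single bond. C3-C2 rises to a double bond. The product `C[C:2]1=[CH:3][CH2:7][C@H:9]([N+](=O)[O-])[C@@H:4](C)[CH2:6]1` is a cyclohexene that carries the nitro group on C9 and a methyl group on the neighbouring C4, with the other methyl group still on C2. The saddle point that was located is the endo one.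

All structures, the saddle point and the minima on either side of it, were optimised at B3LYP-D3(BJ)/def2-SVP in the gas phase. The other two levels were then applied to those same structures as single points. For somebody who wants to quote a barrier for this cycloaddition, the questions are plain. How high is the barrier at each of the three levels? How many kcal/mol separate each of the other two levels from the level of the geometries?

A word on conventions comes before any energy: unless something else is named, an energy here is an electronic energy at B3LYP-D3(BJ)/def2-SVP in the gas phase, and a barrier is counted from the separated molecules.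

As for the height of this saddle point, on the geometries optimised at B3LYP-D3(BJ)/def2-SVP, the saddle point's and those of the minima on both sides, the barrier in electronic energy above the separated molecules in the gas phase comes to 10.1 kcal/mol at B3LYP-D3(BJ)/def2-SVP, 12.1 kcal/mol at PBE0-D3(BJ)/def2-TZVP and 17.2 kcal/mol at ωB97M-V/def2-TZVP.

The reaction energies are a separate matter. The level of the geometries yields a reaction energy of -48.6 kcal/mol in electronic energy between the separate, relaxed molecules of the two sides at B3LYP-D3(BJ)/def2-SVP in the gas phase. The next level has a reaction energy of -52.1 kcal/mol in electronic energy between the separate, relaxed molecules of the two sides at PBE0-D3(BJ)/def2-TZVP//B3LYP-D3(BJ)/def2-SVP in the gas phase. The third level comes to a reaction energy of -49.7 kcal/mol in electronic energy between the separate, relaxed molecules of the two sides at ωB97M-V/def2-TZVP//B3LYP-D3(BJ)/def2-SVP in the gas phase.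

Now the barrier differences, in the same order of levels. Set against B3LYP-D3(BJ)/def2-SVP, PBE0-D3(BJ)/def2-TZVP//B3LYP-D3(BJ)/def2-SVP raises the barrier, counted from the separated molecules, by 2.0 kcal/mol, both in electronic energy in the gas phase. Set against B3LYP-D3(BJ)/def2-SVP, ωB97M-V/def2-TZVP//B3LYP-D3(BJ)/def2-SVP raises the barrier, counted from the separated molecules, by 7.2 kcal/mol, both in electronic energy in the gas phase.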